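`[H]/[N:2]=[CH:4]/C(=O)O.O=[CH:7]O`

Take C4-H7, N2-C7 and C7-H7: which of these bonds have to be made, and which broken? You can read that off the reaction, `[H]/[N:2]=[CH:4]/C(=O)O.O=[CH:7]O>>O=C(O)[CH2:4][NH:2][C:7](=O)O`. A carbon-hydrogen bond forms, a carbon-nitrogen bond forms, a carbon-hydrogen bond breaks and a carbon-nitrogen double bond becomes a single bond: this step and the other members of its class, steps that start from two molecules, taken from a public data set and computed anew, share this pattern of bonds. In the steps of one class the same bonds change and the same ones share an atom; the members have at most 9 non-hydrogen atoms.

What are the two molecules? One is the imine of glyoxylic acid: N2 bears one hydrogen and is double-bonded to C4, and C4 bears one hydrogen and the carboxylic acid group. The other is formic acid, in which C7 bears H7, a carbonyl oxygen and a hydroxyl group. Where does H7 go? You see it on C7 in the reactant and on C4 in the product, so C7-H7 breaks and C4-H7 forms. What does C7 bond to in place of H7? It bonds to N2, so N2-C7 forms, and C4-N2 drops to a single bond. What is new in the product? C4 is a methylene carbon between N2 and the carboxylic acid group, and N2 bears one hydrogen, C4 and the new carboxyl carbon C7. At the saddle point, the reacting atoms C4, N2, C7 and H7 form a ring of four atoms.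

Geometries from B3LYP-D3(BJ)/def2-SVP; on them electronic energies in the gas phase, barriers from the separated molecules. This step's barrier reads 77.0 kcal/mol at B3LYP-D3(BJ)/def2-SVP and 79.9 kcal/mol at ωB97M-V/def2-TZVP, a move by +2.9 kcal/mol. Over 32 steps of the class, computed alike, that change has a median of +4.4 kcal/mol; its middle eight tenths run from +3.1 kcal/mol to +6.6 kcal/mol: this step lies under the lower end of that span. Add the class's median to a barrier at B3LYP-D3(BJ)/def2-SVP: in eight of ten or more of these steps the sum lay within 2.2 kcal/mol of the barrier at ωB97M-V/def2-TZVP; on a next step of the class allow for as much. Left as it stands, this step's 77.0 kcal/mol at B3LYP-D3(BJ)/def2-SVP lies 2.9 kcal/mol from its barrier at ωB97M-V/def2-TZVP; the sum with the median, 81.4 kcal/mol, is 1.5 kcal/mol off, within the allowance; the allowance is the longer of the span's two sides from the median, so a step beyond the end nearer the median can still lie within the allowance. This step is one of the 32 steps counted.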